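`COc1cccc(C(C)(C)[S@@H+:4][SiH2-:8])c1>>COc1cccc(C(C)(C)[S:4][SiH3:8])c1`

`CC(C)C(C)(C)[S@@H+:4][SiH2-:8]>>CC(C)C(C)(C)[S:4][SiH3:8]`

As drawn, from left to right, either reaction is a shift of a hydrogen from sulfur to silicon in the Lewis adduct of a silylene with a single thiol molecule, the second half of the insertion into the S-H bond, computed in the gas phase.

The single change between the two structures is one group: the 3-methoxyphenyl member carries a phenyl ring with a methoxy group meta to the point of attachment, and the isopropyl member carries an isopropyl group in that position. The rest of the drawing is common to both. In each reactant a tertiary carbon bears two methyl groups and the varied group, and its fourth bond goes to S4. S4 carries a formal positive charge and is bonded to that carbon, to H4 and to Si8. Si8 carries a formal negative charge and, besides S4, two hydrogens. In both reactions the Si8-H4 bond forms and the S4-H4 bond breaks. The varied group is attached to the tertiary carbon, and that carbon stands between the group and S4; no atom of the group belongs to a bond that forms or breaks. The products carry no formal charges: S4 is bonded to the tertiary carbon and to Si8, and Si8 bears three hydrogens, the former H4 among them.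

The barriers are given in electronic energy, in the gas phase; which barrier is the lower is said only for gaps over 1.0 kcal/mol; the energies at both levels rest on the geometries optimised at B3LYP-D3(BJ)/def2-SVP; a barrier means, for both members, the height above the reactant at its lowest located minimum.

The 3-methoxyphenyl member comes to a barrier of 19.0 kcal/mol at B3LYP/def2-SVP, the isopropyl member to one of 16.9 kcal/mol; the gap is 2.1 kcal/mol, and the lower barrier is the isopropyl member's.

At B3LYP-D3(BJ)/def2-SVP the calculation gives 18.2 kcal/mol for the 3-methoxyphenyl member and 17.8 kcal/mol for the isopropyl member; with 0.4 kcal/mol between the two, the barriers are too close to call.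

With the change of level the 3-methoxyphenyl member's barrier moves by -0.8 kcal/mol and the isopropyl member's by +0.9 kcal/mol; with its sign, as the isopropyl member's barrier less the 3-methoxyphenyl member's, the gap reads -2.1 kcal/mol and then -0.4 kcal/mol: a move of 1.7 kcal/mol.

Across 157 counted pairs of 136 reactions in this class, a barrier's move has a median size of 0.8 kcal/mol, a gap's move one of 0.8 kcal/mol, and eight of ten gaps move by no more than 2.2 kcal/mol; where the gap is called at B3LYP/def2-SVP, in 72 pairs, the order holds at B3LYP-D3(BJ)/def2-SVP in 31, turns in 7 and is too close to call in 34; this pair is one of those counted.

With a further pair of the class in view, the gap at B3LYP-D3(BJ)/def2-SVP is usually found within 2.2 kcal/mol of the gap at B3LYP/def2-SVP; a single barrier moves no further here than a gap: 0.8 kcal/mol in the median against 0.8 kcal/mol; the 2.2 kcal/mol comes from the spread of the gaps' moves and says nothing of the error of either level.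

Here the gap moves by 1.7 kcal/mol, which is within the allowance of 2.2 kcal/mol; the pair's order, called at B3LYP/def2-SVP, comes too close to call at B3LYP-D3(BJ)/def2-SVP.

How often such an estimate holds was counted on some computed cases of the class; for further cases it may hold less often.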